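Opening look at `[BH3-:8][NH3+:5].COc1cccc([C:4](C(F)(F)F)=[O:2])c1>>[BH2:8][NH2:5].COc1cccc([C@@H:4](C(F)(F)F)[OH:2])c1`: the forecaster reasoned that the trifluoromethyl group on C4 would make that carbon strongly electrophilic.

As drawn, from left to right, this step is a transfer of two hydrogens from an amine borane to a carbonyl group.

Partner A is `[BH3-:8][NH3+:5]`, which bears H8, N5, H5 and B8, and partner B is `COc1cccc([C:4](=[O:2])C(F)(F)F)c1`, which bears O2 and C4.

Note to self: read the drawing slowly before going anywhere. In partner A, B8 is bonded to N5, H8 is bonded to B8, and H5 is bonded to N5, with a formal minus on boron and a formal plus on nitrogen. In partner B, C4 carries O2 as the carbonyl oxygen, the trifluoromethyl group and the aromatic ring. The methoxy group stands meta to the ring carbon that bears C4. Comparing the two sides of the arrow, H8 ends up on C4 and H5 ends up on O2. Two bonds form, H8-C4 and H5-O2, and two break, H5-N5 and B8-H8. C4-O2 drops to a single bond.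

Back to the reasoning from the structures alone. The forecaster expected hydride delivery to such a carbon to face a clearly lower barrier than on a plain aryl ketone. The forecaster judged that the meta methoxy group would add a small inductive pull. The forecaster assumed that organizing the partners from the complex would bring an entropic cost on top of the barrier. For the geometry, the forecaster thought the hydride transfer would be the harder part. The forecaster reasoned that a very electrophilic carbonyl should give an early transition state. B8-H8 should then be only moderately stretched. The forecaster expected H5-N5 to be stretched by less, since a still mostly double-bonded oxygen would be pulling on that proton.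

Now the calculation, and the convention for everything below: unless something else is named, an energy here is a free energy (low modes after Grimme, 1 M) at B3LYP-D3(BJ)/def2-TZVP on geometries from B3LYP-D3(BJ)/def2-SVP in the gas phase, and a barrier is counted from the complex of the two partners. How high is the climb? The calculation gives a barrier in free energy (low modes after Grimme, 1 M) above the complex of the two partners at B3LYP-D3(BJ)/def2-TZVP//B3LYP-D3(BJ)/def2-SVP in the gas phase that comes to 9.9 kcal/mol. The blind forecast of 18.0 kcal/mol for the barrier in free energy (low modes after Grimme, 1 M) above the complex of the two partners at B3LYP-D3(BJ)/def2-TZVP//B3LYP-D3(BJ)/def2-SVP in the gas phase came out 8.1 kcal/mol too high. The step as a whole comes with a reaction energy of -19.1 kcal/mol in free energy (low modes after Grimme, 1 M) between the minima at the two ends of the path at B3LYP-D3(BJ)/def2-TZVP//B3LYP-D3(BJ)/def2-SVP in the gas phase.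

Next, the geometry of the two hydrogens on their way across. On the nitrogen side the path runs from an H5-N5 distance of 1.03 Å at the reactant end of the path to an H5-N5 distance of 1.12 Å at the transition state. The forecast of 1.20 Å for H5-N5 came out 0.08 Å too long, which counts as a hit. On the boron side it runs from a B8-H8 distance of 1.23 Å at the reactant end of the path to a B8-H8 distance of 1.36 Å at the transition state. The forecast of 1.45 Å for B8-H8 came out 0.09 Å too long, which counts as a hit. Over on the ketone, the optimised saddle point has an H5-O2 distance of 1.43 Å and an H8-C4 distance of 1.42 Å. The new bonds finish with an H5-O2 distance of 0.97 Å at the product end of the path and an H8-C4 distance of 1.11 Å.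

What does it cost to bend both partners into that geometry? The electronic distortion energy of partner B at B3LYP-D3(BJ)/def2-SVP in the gas phase, 14.4 kcal/mol, is smaller than that of partner A, 16.6 kcal/mol. Against that stands an electronic interaction energy of -34.0 kcal/mol between the two distorted partners at the transition state at B3LYP-D3(BJ)/def2-SVP in the gas phase.

Now the electrons, and a definition to keep straight: by bond order is meant the Wiberg bond order in the IAO basis, by charge the IAO charge, at B3LYP-D3(BJ)/def2-SVP. Between the partners, partner A has given up 0.30 e of charge at the transition state, and partner B has taken up 0.30 e of charge at the transition state. On the carbonyl oxygen, O2 runs from a charge of -0.39 e on O2 at the reactant end of the path to a charge of -0.53 e on O2 at the transition state. On the other partner, B8 runs from a charge of -0.34 e on B8 at the reactant end of the path to a charge of -0.16 e on B8 at the transition state.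

Then the bonds themselves, beginning with the two that are not simple transfers of a hydrogen. The saddle point shows a C4-O2 bond order of 1.39 and a B8-N5 bond order of 0.90. For the two bonds that break, the bond order of B8-H8 at the transition state, 0.53, is smaller than that of H5-N5, 0.64. For the two that form, the bond order of H5-O2 at the transition state, 0.25, is smaller than that of H8-C4, 0.39.

How far has each bond come? H5-N5 has covered 25% of the way to its product bond order at the transition state, and B8-H8 has covered 46% of the way to its product bond order. On the ketone side, H5-O2 has covered 26% of the way to its product bond order, and H8-C4 has covered 42% of the way to its product bond order. At the transition state, H5-N5 is less advanced than B8-H8. Along the path H5-O2 and H5-N5 change together. Along the path the bonds change in one stage. On average the four forming and breaking bonds stand at 35% of their change in bond order at the transition state. On the position of the saddle point along the path, the blind forecast that the transition state would be early holds: the saddle point is early.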